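The ring in which the bonds change in `C/[N+:6]([O-:5])=[N:8]/C(F)(F)F.CO[C:2]#[CH:9]>>CO[C:2]1=[CH:9][N:8](C(F)(F)F)[N:6](C)[O:5]1` holds five atoms at the transition state: O5, N6, N8, C9 and C2. Three of these atoms come from `C/[N+:6]([O-:5])=[N:8]/C(F)(F)F` and two from `[CH:9]#[C:2]OC`. In `C/[N+:6]([O-:5])=[N:8]/C(F)(F)F`, N6 carries a methyl group, a formal positive charge and the oxygen O5, which carries a formal negative charge. N6 is joined to N8 by a double bond, and N8 carries a trifluoromethyl group. The chain of three atoms has O5 at one end and N8 at the other. In `[CH:9]#[C:2]OC`, C2 and C9 are joined by a triple bond; C2 carries a methoxy group through its oxygen, and C9 carries one hydrogen. The two molecules share no bond at the start, and the drawn product tells how they are joined. O5 ends up bonded to C2, the carbon with the methoxy group, and N8 ends up bonded to C9, the carbon with the hydrogen. Two bonds form, then: O5-C2 and N8-C9. The chain and the two carbons thereby close into `CO[C:2]1=[CH:9][N:8](C(F)(F)F)[N:6](C)[O:5]1`, a five-membered ring as drawn. In that ring N8-N6 drops to a single bond and C9-C2 drops to a double bond. The formal charges on N6 and O5 are gone from the drawing of the product, where N6 and N8 each have three bonds: N6 to its methyl group, O5 and N8, and N8 to its trifluoromethyl group, N6 and C9. C2 keeps its methoxy group and C9 keeps its hydrogen. Nothing leaves: every atom of the two molecules stands in the product. How high is the barrier of this step?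

Each number in a solvent rests on single points at the gas-phase geometries, in electronic energy at B3LYP-D3(BJ)/def2-SVP, and is set against the gas phase; the barrier is counted from the complex of the two partners; up to 0.5 kcal/mol counts as about the same. The calculation finds a barrier of 24.6 kcal/mol in the gas phase. For acetonitrile, the conductor-like model raises the barrier by 1.5 kcal/mol; SMD raises it by 1.2 kcal/mol. For toluene, the conductor-like model raises the barrier by 0.8 kcal/mol; SMD raises it by 0.3 kcal/mol: the second counts as about the same as in the gas phase. Of the two solvents in the conductor-like model, acetonitrile gives the higher barrier, by 0.7 kcal/mol. By charge is meant the IAO charge. The labelled atoms are O5, N6 and N8 of `C/[N+:6]([O-:5])=[N:8]/C(F)(F)F` and C2 and C9 of `[CH:9]#[C:2]OC`; at them N8-C9 and O5-C2 form, N8-N6 drops to a single bond and C9-C2 drops to a double bond. Signs aside, the labelled atoms bear 0.22 e less charge at the transition state than at the reactant end of the path. In every 100 of the 7,221 steps computed alike whose labelled atoms bear over 0.10 e less charge, signs aside, at the transition state, acetonitrile in the conductor-like model lowers the barrier in 31, raises it in 32 and leaves it about the same in 37: this step belongs to the 32 with the higher barrier; in SMD acetonitrile raises this step's barrier.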